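Bonds to account for in `CC(C)c1cccc(-[c:1]2[n:7][s:8][c:6](=O)[o:2]2)c1>>CC(C)c1cccc([C:1]#[N+:7][S-:8])c1.O=[C:6]=[O:2]`: C1-O2 and S8-C6 break, C1-N7 and C6-O2 gain order. The step drawn here, read from left to right, is a loss of carbon dioxide from a 1,3,4-oxathiazol-2-one to a nitrile sulfide.

Reactant, atom by atom, for later me. `CC(C)c1cccc(-[c:1]2[n:7][s:8][c:6](=O)[o:2]2)c1` is a five-membered ring of C1, N7, S8, C6 and O2, neutral as drawn, with no formal charge on any atom. C1 is the ring carbon that carries the aryl group, a benzene ring with an isopropyl group meta to the point of attachment; its two ring neighbours are N7 and O2. N7 sits between C1 and S8, and S8 sits between N7 and C6. C6 is the carbonyl carbon: it holds an exocyclic oxygen by a double bond, and its ring neighbours are S8 and O2. O2 is the ring oxygen, bridging C6 and C1.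

The two bonds that break, C1-O2 and S8-C6, share no atom, so the ring splits into two fragments. One is the chain of C1, N7 and S8, still bearing the aryl group; the other is C6 with O2 and the exocyclic oxygen. No pair of atoms becomes newly bonded. The nitrogen-sulfur link and the whole aryl group stay as they are.

In `CC(C)c1cccc([C:1]#[N+:7][S-:8])c1`, C1-N7 rises to a triple bond, N7 bears a formal positive charge, and S8 is now a terminal atom with a formal negative charge. In `O=[C:6]=[O:2]`, C6-O2 rises to a double bond, and C6 bears two doubly bonded oxygens.

Gas phase, electronic energies, barriers from the reactant at its lowest located minimum; the geometries come from B3LYP-D3(BJ)/def2-SVP. 33.4 kcal/mol at B3LYP-D3(BJ)/def2-SVP, 32.7 kcal/mol at B3LYP-D3(BJ)/def2-TZVP: this step's barrier moves by -0.7 kcal/mol between the two. In its class, 97 steps computed alike, the same change comes to -0.6 kcal/mol in the median and to between -0.8 kcal/mol and -0.3 kcal/mol in eight of ten: this step lies inside that span. What to allow for on a next step of this class computed alike: 0.3 kcal/mol around the barrier at B3LYP-D3(BJ)/def2-SVP with the class's median added, as in eight of ten or more of these steps. On this step itself 33.4 kcal/mol with the median added gives 32.8 kcal/mol, 0.1 kcal/mol from the 32.7 kcal/mol at B3LYP-D3(BJ)/def2-TZVP: within that allowance. This step's barrier is better taken from ωB97M-V/def2-TZVP, which on the same geometries gives 40.8 kcal/mol.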